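The bonds that have to be made and broken can be read from the reaction as drawn: `CCOC(=O)[C:4]#[N+:5][S-:8].C[C:9](C)=[CH:7]C=O>>CCOC(=O)[C:4]1=[N:5][S:8][C@@H:7](C=O)[C:9]1(C)C`. Two bonds form. C4-C9 forms between the carbon that bears the ester group and the carbon that bears two methyl groups, and S8-C7 forms between the terminal sulfur and the carbon that bears the formyl group. Nothing in the drawing breaks outright. Two other bonds remain and change their order. C4-N5 is a triple bond in the reactant and a double bond in the product. C9-C7 drops to a single bond.

Now the two molecules in turn. In `CCOC(=O)[C:4]#[N+:5][S-:8]` a chain runs from the ester group through C4 and N5 to S8, with a formal plus charge on N5 and a formal minus charge on S8. C4 has two neighbours in this molecule and three in the product; S8 has one neighbour here and two in the product. In the aldehyde `C[C:9](C)=[CH:7]C=O`, C9 carries two methyl groups and is double-bonded to C7, and C7 carries one hydrogen and the formyl group. C7 and C9 each have three neighbours here and four in the product.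

Three ring atoms come from the one molecule and two from the other, and the product `CCOC(=O)[C:4]1=[N:5][S:8][C@@H:7](C=O)[C:9]1(C)C` has a five-membered ring with nitrogen and sulfur side by side. In this ring C4 bears the ester group and is double-bonded to N5, S8 is bonded to C7, and C9 stands between C7 and C4 with both methyl groups. C7 keeps its hydrogen and its formyl group and is drawn with a defined configuration. The product as drawn carries no formal charge. The nitrogen-sulfur bond, the ester group and the formyl group appear alike on both sides of the arrow.

How high is the barrier of this step? Energies are electronic, at B3LYP-D3(BJ)/def2-SVP; the barrier is counted from the complex of the two partners; each number in a solvent rests on single points at the gas-phase geometries and is set against the gas phase; 0.5 kcal/mol or less counts as about the same. The calculation gives a barrier of 14.9 kcal/mol in the gas phase for this step. Acetonitrile lowers the barrier by 0.7 kcal/mol in the conductor-like model and lowers it by 0.3 kcal/mol in SMD: the second counts as about the same as in the gas phase. Toluene lowers the barrier by 0.4 kcal/mol in the conductor-like model and raises it by 0.1 kcal/mol in SMD: both count as about the same as in the gas phase. Acetonitrile and toluene leave the barrier about where the other does, 0.3 kcal/mol apart, both in the conductor-like model. The charges are IAO charges. The labelled atoms are C4, the carbon bearing the ester group, N5 and S8, the nitrogen and sulfur of the chain, and C7 and C9, the two carbons of the double bond of the aldehyde; the bonds that change at them are C4-C9 and S8-C7, which form, and C4-N5 and C9-C7, which change order. At the transition state the labelled atoms bear about as much charge, signs aside, as at the reactant end of the path. In every 100 steps computed alike whose labelled atoms bear about as much charge, signs aside, at the transition state, acetonitrile in the conductor-like model lowers the barrier in 48, raises it in 17 and leaves it about the same in 35: this step belongs to the 48 with the lower barrier; in SMD acetonitrile leaves this step's barrier about the same.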